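`CC(=O)[CH:2]=[N+:7]=[N-:5].C[C:6](C)=[CH2:8]>>CC(=O)[C@H:2]1[N:7]=[N:5][CH2:8][C:6]1(C)C`

`C[CH:2]=[N+:7]=[N-:5].C[C:6](C)=[CH2:8]>>C[C@@H:2]1[N:7]=[N:5][CH2:8][C:6]1(C)C`

One class holds both reactions shown: taken from left to right as drawn, either one is a 1,3-dipolar cycloaddition of a diazo compound to an alkene.

The acetyl member carries an acetyl group on C2 where the methyl member carries a methyl group, and this is the single change between the two reactions. On the left-hand side of each stand two molecules: a diazo compound with the chain C2, N7, N5, formally positive at N7 and negative at N5, and an alkene with the double bond C6-C8, in which C6 bears two methyl groups and C8 is a methylene end. On the right-hand side stands one molecule, a ring of five atoms in the sequence C2, N7, N5, C8, C6, with both formal charges gone. Two bonds form, C2-C6 and N5-C8. C2-N7 drops to a single bond, and C6-C8 drops to a single bond. The changed group stands on C2 on both sides, and C2 is an atom whose bonds change: on the left it is the diazo carbon, doubly bonded to N7, and on the right it is a ring carbon bonded to N7 and C6. In the acetyl member, the carbonyl carbon is the atom bonded to C2, and the oxygen is bonded to that carbon.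

The same structures, those optimised in the gas phase, are used in both media; the level B3LYP-D3(BJ)/def2-SVP and electronic energy are common to the four reaction energies; one definition serves both members: right-hand side less left-hand side, taken between the separate, relaxed molecules of the two sides; lower means further towards the negative; at 1.0 kcal/mol or less apart, two reaction energies are too close to call.

In the gas phase, -23.8 kcal/mol is computed as the reaction energy of the acetyl member, -32.3 kcal/mol as that of the methyl member; the difference comes to 8.5 kcal/mol, and the lower value belongs to the methyl member.

The acetyl member's reaction energy in a conductor-like polarizable continuum model of acetonitrile amounts to -24.3 kcal/mol, the methyl member's to -34.5 kcal/mol: a difference of 10.2 kcal/mol, and the methyl member lies lower.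

The methyl member's reaction energy less the acetyl member's equals the energy of an exchange on paper, in which the methyl member's reaction runs forwards and the acetyl member's backwards.

From the gas phase to the conductor-like model of acetonitrile, -0.5 kcal/mol is the shift of the acetyl member's reaction energy and -2.2 kcal/mol that of the methyl member's; the difference reads -8.5 kcal/mol in the gas phase and -10.2 kcal/mol in the conductor-like model of acetonitrile and so changes by 1.7 kcal/mol.

The count for this class covers 132 pairs built from 150 reactions: one reaction energy shifts by 1.6 kcal/mol and a pair's difference by 0.6 kcal/mol (median sizes); in eight pairs out of ten the difference changes by 1.3 kcal/mol at most; 92 pairs can be ranked in the gas phase, and in the conductor-like model of acetonitrile the ranking is unchanged in 84, reversed in none and lost, as too close, in 8; this pair is part of that count.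

If the pair is a new one of this class, the difference in the gas phase is kept as the estimate in the conductor-like model of acetonitrile, with 1.3 kcal/mol either way covering eight cases out of ten; in 84 of the 92 ranked pairs the lower member stays the same; for a single reaction energy the median shift is 1.6 kcal/mol, two times the difference's 0.6 kcal/mol or more; the 1.3 kcal/mol reflects how the differences scatter, not how accurate the continuum model is.

For this pair the rule is off by 1.7 kcal/mol, a miss outside the 1.3 kcal/mol that covers eight pairs in ten; the methyl member stays the lower member, in the gas phase and in the conductor-like model of acetonitrile.

How often such an estimate holds was counted on some computed cases of the class; for further cases it may hold less often.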